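`Cl[B-:3](Cl)([CH2:7][CH:5]=[CH2:2])[N+:1](C1CCC1)=[CH2:6]>>Cl[B:3](Cl)[N:1](C1CCC1)[CH2:6][CH2:2][CH:5]=[CH2:7]`

`CC(C)(C)[N+:1]([B-:3](Cl)(Cl)[CH2:7][CH:5]=[CH2:2])=[CH2:6]>>CC(C)(C)[N:1]([B:3](Cl)Cl)[CH2:6][CH2:2][CH:5]=[CH2:7]`

The pair shown is made of two reactions of a single class: each time, from left to right as drawn, a transfer of the allyl group from boron to the imine carbon within the adduct of an allylborane with an imine, over a ring of six, giving an aminoborane.

One change separates the two structures: N1 carries a cyclobutyl ring in the cyclobutyl member and a tert-butyl group in the tert-butyl member. Left-hand side of each: a single molecule in which B3 holds two chlorines, N1 and the allyl chain. That chain runs from C7, the carbon on boron, through C5 to C2, with its double bond between C5 and C2. N1 has a double bond to the methylene carbon C6, and the formal charges are minus on B3 and plus on N1. Right-hand side of each: a single uncharged molecule, with B3 three-coordinate and a butenyl chain on N1 running through C6, C2, C5 and C7. C2-C6 is the new bond. C7-B3 breaks. C2-C5 drops to a single bond, C5-C7 rises to a double bond, and N1-C6 drops to a single bond. On both sides the changed group stands directly on N1, an atom whose bond to C6 changes, with B3 and C6 as the neighbouring atoms.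

The four numbers rest on the structures optimised at B3LYP-D3(BJ)/def2-SVP; two reaction energies within 1.0 kcal/mol of each other are too close to call; otherwise the more negative one is named as the lower; the reaction energies compared are electronic ones, for the gas phase; one definition serves both members: right-hand side less left-hand side, taken between the reactant and the product, each at its lowest located minimum.

At M06-2X/def2-TZVP the reaction energy of the cyclobutyl member is -21.5 kcal/mol and that of the tert-butyl member -18.0 kcal/mol; the cyclobutyl member's reaction energy is the lower of the two, by 3.5 kcal/mol.

At ωB97M-V/def2-TZVP, -21.8 kcal/mol is computed as the reaction energy of the cyclobutyl member, -18.3 kcal/mol as that of the tert-butyl member; the difference comes to 3.5 kcal/mol, and the lower value belongs to the cyclobutyl member.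

The tert-butyl member's reaction energy less the cyclobutyl member's equals the energy of an exchange on paper, in which the tert-butyl member's reaction runs forwards and the cyclobutyl member's backwards.

As the level changes, the cyclobutyl member's reaction energy shifts by -0.3 kcal/mol, the tert-butyl member's by -0.3 kcal/mol: the difference stays at +3.5 kcal/mol, the same to the tenth.

The count for this class covers 182 pairs built from 134 reactions: 0.2 kcal/mol is the median size of a difference's change, 0.3 kcal/mol that of a reaction energy's shift; in eight pairs out of ten the change is 0.3 kcal/mol or less; a lower member is named at M06-2X/def2-TZVP in 128 pairs; at ωB97M-V/def2-TZVP that member stays lower in 113, gives way in none, and the call is too close in 15; this pair was itself counted for the class.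

Given a further pair from this class, take the difference as it stands at M06-2X/def2-TZVP and use that value at ωB97M-V/def2-TZVP: eight pairs out of ten stay within 0.3 kcal/mol; the ranking is kept in 113 of 128 ranked pairs; one reaction energy alone shifts by 0.3 kcal/mol in the median, more than the 0.2 kcal/mol of a difference but short of double; what is measured is the change of level, not the error of either level.

The rule holds exactly here: the difference is the same to the tenth at both settings; at M06-2X/def2-TZVP as at ωB97M-V/def2-TZVP, the lower reaction energy belongs to the cyclobutyl member.

How often such an estimate holds was counted on some computed cases of the class; for further cases it may hold less often.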